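How high is the barrier for this silyl group to move, and which number should I quote?

Let us read the drawing first: `c1coc([C:1]2=[CH:4][CH:9]=[CH:7][C@H:3]2[SiH3:6])c1>>c1coc([C@@:1]2([SiH3:6])[CH:3]=[CH:7][CH:9]=[CH:4]2)c1`. The carbon ring has five members. The silyl group sits on C3, the saturated ring carbon, which also bears a hydrogen. C3 is bonded directly to C1, and C1 bears the furan ring, attached through a furan carbon next to oxygen. In the product, C1 bears both the silyl group and the furan ring, and C3 bears only a hydrogen. So Si6-C3 breaks and Si6-C1 forms. C3-C7 and C4-C9 each rise to a double bond, while C1-C4 and C9-C7 each drop to a single bond.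

The step drawn here, read from left to right, is a [1,5]-sigmatropic shift of a silyl group around a cyclopentadiene ring.

From the structures one would expect silicon to bridge C1 and C3 at the saddle point. The forecaster reasoned that silicon's diffuse valence orbitals could reach both carbons at once. The forecaster judged that this shift should come easily. It expected the furan ring to go on delocalising into the five-carbon fragment at the saddle point. It expected the barrier to sit slightly above that of the bare parent ring. The forecaster reasoned that the furan ring would conjugate with the diene in the reactant. It expected the product to lose that conjugation at a saturated C1. The forecaster concluded that the step should run uphill.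

Now to your second question, since one saddle point can be quoted as several different numbers. Barriers are counted from the reactant at its lowest located minimum; unless something else is named they are given in electronic energy, in the gas phase, at ωB97M-V/def2-TZVP//B3LYP-D3(BJ)/def2-SVP. On that count, the shift faces a 15.4 kcal/mol barrier in electronic energy above the reactant at its lowest located minimum at ωB97M-V/def2-TZVP//B3LYP-D3(BJ)/def2-SVP in the gas phase. As for the height of this saddle point, the blind forecast of 15.0 kcal/mol for the barrier in electronic energy above the reactant at its lowest located minimum at ωB97M-V/def2-TZVP//B3LYP-D3(BJ)/def2-SVP in the gas phase was 0.4 kcal/mol too low, which counts as a hit.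

Now keep the same geometries and change only the method. The barrier in electronic energy above the reactant at its lowest located minimum in the gas phase, always with the saddle point and the minima on both sides as optimised at B3LYP-D3(BJ)/def2-SVP, comes to 18.2 kcal/mol at B3LYP-D3(BJ)/def2-SVP, 18.9 kcal/mol at B3LYP/6-31G(d), 14.9 kcal/mol at M06-2X/def2-TZVP, 15.7 kcal/mol at PBE0-D3(BJ)/def2-SVP and 15.4 kcal/mol at ωB97M-V/def2-TZVP.

Take the methods one at a time. First, set against B3LYP-D3(BJ)/def2-SVP, B3LYP/6-31G(d)//B3LYP-D3(BJ)/def2-SVP moves the barrier, counted from the reactant at its lowest located minimum, by 0.7 kcal/mol, which counts as about the same, both in electronic energy in the gas phase. Next, set against B3LYP-D3(BJ)/def2-SVP, M06-2X/def2-TZVP//B3LYP-D3(BJ)/def2-SVP lowers the barrier, counted from the reactant at its lowest located minimum, by 3.2 kcal/mol, both in electronic energy in the gas phase. Third, set against B3LYP-D3(BJ)/def2-SVP, PBE0-D3(BJ)/def2-SVP//B3LYP-D3(BJ)/def2-SVP lowers the barrier, counted from the reactant at its lowest located minimum, by 2.4 kcal/mol, both in electronic energy in the gas phase.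

Where does the step lead? The step ends with a reaction energy of 5.4 kcal/mol in electronic energy between the minima at the two ends of the path at ωB97M-V/def2-TZVP//B3LYP-D3(BJ)/def2-SVP in the gas phase. The calculation also has a reaction energy of 8.3 kcal/mol in electronic energy between the minima at the two ends of the path at B3LYP-D3(BJ)/def2-SVP in the gas phase. Next comes a reaction energy of 6.0 kcal/mol in electronic energy between the separate, relaxed molecules of the two sides at ωB97M-V/def2-TZVP//B3LYP-D3(BJ)/def2-SVP in the gas phase. The blind forecast of 4.0 kcal/mol for the reaction energy in electronic energy between the separate, relaxed molecules of the two sides at ωB97M-V/def2-TZVP//B3LYP-D3(BJ)/def2-SVP in the gas phase was 2.0 kcal/mol too low, which counts as a hit.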